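The bonds to be made and broken are labelled on the atoms of this reaction: `CO[C:3]1=[CH:4][C:2](=O)[C@H:7]1OC(C)(C)C>>CO/[C:3]([CH:4]=[C:2]=O)=[CH:7]\OC(C)(C)C`. The step drawn here, read from left to right, is an electrocyclic ring opening of a cyclobutenone to a vinylketene.

Which bond has to break? C2-C7, a single bond of the ring, and it is the one bond that goes altogether. Does any bond have to be made between atoms that were unbonded? None does: every other change lies between atoms that are already joined.

Now look at the reactant, `CO[C:3]1=[CH:4][C:2](=O)[C@H:7]1OC(C)(C)C`. Its ring has four members, all carbon: C2, C4, C3 and C7. What sits on each of them? C2 is the carbonyl carbon, joined to C4 and to C7. C4 carries one hydrogen and is joined to C3 by the double bond of the ring. C3 carries the methoxy group, bound through its oxygen. C7 is a stereocentre: it carries one hydrogen and the tert-butoxy group, also bound through oxygen, and a single bond joins it to C3.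

What has to happen to the three bonds that stay? C3-C7 rises to a double bond. C4-C3 drops to a single bond. C2-C4 rises to a double bond.

And what is new in the product, `CO/[C:3]([CH:4]=[C:2]=O)=[CH:7]\OC(C)(C)C`? You now have an open chain with no ring and no stereocentre. It ends in a ketene unit, in which C2 bears its oxygen and C4 by double bonds. In the new alkene, you find the methoxy oxygen on C3 and the tert-butoxy oxygen on C7 drawn on the same side.

The geometries come from B3LYP-D3(BJ)/def2-SVP; the barriers, electronic energies in the gas phase, count from the reactant at its lowest located minimum. From M06-2X/def2-TZVP to ωB97M-V/def2-TZVP this step's barrier goes from 22.9 kcal/mol to 23.8 kcal/mol: by +0.9 kcal/mol. Among the 578 steps of its class computed alike the median move is +0.8 kcal/mol; between +0.4 kcal/mol and +1.2 kcal/mol lie eight of ten: this step lies inside that span. Add the class's median to a barrier at M06-2X/def2-TZVP: in eight of ten or more of these steps the sum lay within 0.4 kcal/mol of the barrier at ωB97M-V/def2-TZVP; on a next step of the class allow for as much. For this step too the sum came within the allowance: 23.7 kcal/mol, 0.1 kcal/mol from its barrier at ωB97M-V/def2-TZVP.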